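The one bond that has to be made in `C[C:1]#[N+:9][CH-:6][C:8](CC#N)=[CH2:7]>>C[C:1]1=[N:9][CH:6]=[C:8](CC#N)[CH2:7]1` is C1-C7, and the drawing marks no bond as broken. As drawn, from left to right, this step is a 1,5-electrocyclisation of a C-vinyl nitrile ylide. C1 carries a methyl group and is bound to N9 by a triple bond, and N9 bears a formal positive charge. C6 carries one hydrogen and a formal negative charge and stands between N9 and C8. C8 carries a cyanomethyl group and is joined by a double bond to the methylene end, C7. The product has a five-membered ring and no formal charges. To reach it, C6-C8 rises to a double bond and C8-C7 drops to a single bond. C1-N9 is drawn triple in the reactant and double in the product.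

Several things remain open. How far has C1-C7 come at the saddle point? Where do the neighbouring bonds stand at that point? Does either end of the new bond change its charge on the way there?

The bond orders are of Wiberg's kind, in the IAO basis and the charges are IAO charges, at B3LYP-D3(BJ)/def2-SVP. The two ends of the new bond stand with C1-C7 at 2.45 Å at the transition state, and the finished ring has C1-C7 at 1.51 Å at the product end of the path. In terms of bonding, the calculation finds a bond order of 0.32 for C1-C7 at the transition state, and C1-C7 has made 25% of its change in bond order. Along the carbon chain, the saddle point carries a bond order of 1.33 for C6-C8 and a bond order of 1.54 for C8-C7. At nitrogen stand a bond order of 1.96 for C1-N9 and a bond order of 1.37 for C6-N9. This is an early transition state, and the path runs in one stage.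

As for the charges, the ring-closing carbon bound to nitrogen appears as C1 with a charge of 0.00 e at the reactant end of the path and C1 with a charge of 0.07 e at the transition state. The methylene end appears as C7 with a charge of -0.33 e at the reactant end of the path and C7 with a charge of -0.34 e at the transition state.

How high is the barrier, and where does the step end? Energies are given in free energy (harmonic, 1 M) at ωB97M-V/def2-TZVP//B3LYP-D3(BJ)/def2-SVP in the gas phase, unless something else is named, and a barrier is counted from the reactant at its lowest located minimum. With the saddle point and the minima on both sides kept as optimised at B3LYP-D3(BJ)/def2-SVP, the barrier in free energy (harmonic, 1 M) above the reactant at its lowest located minimum in the gas phase comes to 14.0 kcal/mol at B3LYP-D3(BJ)/def2-SVP, 13.1 kcal/mol at B3LYP-D3(BJ)/6-31G(d), 13.2 kcal/mol at B3LYP-D3(BJ)/def2-TZVP, 13.2 kcal/mol at PBE0-D3(BJ)/def2-SVP and 10.7 kcal/mol at ωB97M-V/def2-TZVP. What does a continuum medium do to that height? Going from the gas phase to the SMD (solvation model based on density) continuum model of acetonitrile at B3LYP-D3(BJ)/def2-SVP, in electronic energy, moves the barrier, counted from the reactant at its lowest located minimum, by 0.1 kcal/mol, which counts as about the same. The path closes with a reaction energy in free energy (harmonic, 1 M) between the separate, relaxed molecules of the two sides at ωB97M-V/def2-TZVP//B3LYP-D3(BJ)/def2-SVP in the gas phase that comes to -47.8 kcal/mol.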